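Two bonds form in `O=C1CC[N+:1](=[CH2:9])[N-:4]1.CC[C:6](C)=[CH2:3]>>CC[C@:6]1(C)[CH2:9][N:1]2CCC(=O)[N:4]2[CH2:3]1`: C9-C6 and N4-C3. C9-N1 drops to a single bond, and C6-C3 drops to a single bond. The dipole `O=C1CC[N+:1](=[CH2:9])[N-:4]1` is a five-membered ring in which N1 and N4 are adjacent. N1 carries the positive formal charge and the methylene carbon C9, while N4, bonded to the carbonyl carbon, carries the negative formal charge. The alkene `CC[C:6](C)=[CH2:3]` ends in the methylene carbon C3, and C6 carries a methyl and an ethyl group. The reaction above joins C6 to C9 and C3 to N4. The reverse connection is `O=C1CC[N+:1](=[CH2:9])[N-:4]1.CC[C:6](C)=[CH2:3]>>CC[C@@:6]1(C)[N:4]2C(=O)CC[N:1]2[CH2:9][CH2:3]1`, where C9-C3 and N4-C6 form. C9-N1 and C3-C6 each drop to a single bond on this route as well. The names of the paths record the choice: substituted carbon at carbon means C6 bonded to C9, and substituted carbon at nitrogen means C6 bonded to N4. Each connection comes with an endo and an exo transition state, with methyl as the reference group on the alkene. Within a connection the two products are drawn as mirror images: `CC[C@:6]1(C)[CH2:9][N:1]2CCC(=O)[N:4]2[CH2:3]1` against `CC[C@@:6]1(C)[CH2:9][N:1]2CCC(=O)[N:4]2[CH2:3]1` for C6 on C9, and `CC[C@@:6]1(C)[CH2:3][CH2:9][N:1]2CCC(=O)[N:4]21` against `CC[C@:6]1(C)[CH2:3][CH2:9][N:1]2CCC(=O)[N:4]21` for C6 on N4. The drawn configuration at C6 is arbitrary, since the reactants are achiral and each path, endo or exo, gives both enantiomers. Every one of these products holds two fused five-membered rings.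

Three questions are open. How far have the new bonds come at each transition state? How high is each barrier? Does the choice of connection or the choice between endo and exo separate the barriers?

Throughout, by bond order is meant the Wiberg bond order in the IAO basis, at B3LYP-D3(BJ)/def2-SVP. Start with the connection that joins C6 to C9. One saddle point shows 2.16 Å for C9-C6 and 2.23 Å for N4-C3 at the transition state of the endo substituted carbon at carbon path. C9-C6 has covered 41% of the way to its product bond order, and N4-C3 has covered 33% of the way to its product bond order. The second transition state of this connection shows 2.16 Å for C9-C6 and 2.22 Å for N4-C3 at the transition state of the exo substituted carbon at carbon path. C9-C6 has covered 41% of the way to its product bond order, and N4-C3 has covered 33% of the way to its product bond order. The connection that joins C6 to N4 comes next. Here one saddle point shows 2.12 Å for C9-C3 and 2.41 Å for N4-C6 at the transition state of the endo substituted carbon at nitrogen path. C9-C3 has covered 42% of the way to its product bond order, and N4-C6 has covered 23% of the way to its product bond order. The second transition state of this connection shows 2.12 Å for C9-C3 and 2.41 Å for N4-C6 at the transition state of the exo substituted carbon at nitrogen path. C9-C3 has covered 42% of the way to its product bond order, and N4-C6 has covered 24% of the way to its product bond order.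

Now the heights of the four barriers. Unless the sentence names something else, read every energy as electronic energy at ωB97M-V/def2-TZVP on geometries from B3LYP-D3(BJ)/def2-SVP in the gas phase and every barrier as measured from the separated molecules. The calculation places them as follows, in rising order of the barrier in electronic energy above the separated molecules at ωB97M-V/def2-TZVP//B3LYP-D3(BJ)/def2-SVP in the gas phase: the endo substituted carbon at nitrogen path, 8.8 kcal/mol, and the exo substituted carbon at nitrogen path, 8.8 kcal/mol, about the same; the endo substituted carbon at carbon path, 14.5 kcal/mol, and the exo substituted carbon at carbon path, 14.5 kcal/mol, about the same. Within the connection at nitrogen, the barrier in electronic energy above the separated molecules at ωB97M-V/def2-TZVP//B3LYP-D3(BJ)/def2-SVP in the gas phase of the exo substituted carbon at nitrogen path and that of the endo substituted carbon at nitrogen path lie 0.0 kcal/mol apart, which counts as about the same. For this pair, the exo substituted carbon at nitrogen path and the endo substituted carbon at nitrogen path lie too close to name a winner. Across the two connections, the barrier in electronic energy above the separated molecules at ωB97M-V/def2-TZVP//B3LYP-D3(BJ)/def2-SVP in the gas phase of the endo substituted carbon at carbon path lies 5.7 kcal/mol above that of the exo substituted carbon at nitrogen path. For the remaining carbon path, the barrier in electronic energy above the separated molecules at ωB97M-V/def2-TZVP//B3LYP-D3(BJ)/def2-SVP in the gas phase of the exo substituted carbon at carbon path lies 5.7 kcal/mol above that of the exo substituted carbon at nitrogen path. The series spans a range of 5.7 kcal/mol between the lowest and the highest value of the barrier in electronic energy above the separated molecules at ωB97M-V/def2-TZVP//B3LYP-D3(BJ)/def2-SVP in the gas phase in the series.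

What do the transition states look like side by side? In the paths at nitrogen, which of the two new bonds has come further? At the transition state of the endo substituted carbon at nitrogen path, C9-C3 is further along than N4-C6, and C9-C3 is further along than N4-C6 at the transition state of the exo substituted carbon at nitrogen path. Where along the path do the saddle points stand? The transition state is early in all four paths.

Now the reaction energies. In rising order of the reaction energy in electronic energy between the separate, relaxed molecules of the two sides at ωB97M-V/def2-TZVP//B3LYP-D3(BJ)/def2-SVP in the gas phase: the endo substituted carbon at nitrogen path, -47.0 kcal/mol, and the exo substituted carbon at nitrogen path, -47.0 kcal/mol, about the same; the endo substituted carbon at carbon path, -43.6 kcal/mol, and the exo substituted carbon at carbon path, -43.6 kcal/mol, about the same. Does the reaction energy go along with the barrier here? Among the four paths, in every pair that differs in both, the lower barrier in electronic energy above the separated molecules at ωB97M-V/def2-TZVP//B3LYP-D3(BJ)/def2-SVP in the gas phase goes with the lower reaction energy between the separate, relaxed molecules of the two sides.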